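`[H]/N=[C:8](\C)[NH:2]/[CH:6]=[CH:4]\O`

C8-C4 has to be made and N2-C8 has to be broken in this step, `[H]/N=[C:8](\C)[NH:2]/[CH:6]=[CH:4]\O>>[H]/N=[C:8](\C)[CH:4](O)/[CH:6]=[N:2]/[H]`. By its class are meant the steps of two public data sets, computed anew, that share its pattern of bonds formed, broken and changed in order between the same elements.

What is the starting molecule? It is an open chain with no ring anywhere. C8 is an amidine carbon: it carries a methyl group, a double bond to a nitrogen that bears one hydrogen, and a single bond to N2. N2 bears one hydrogen of its own and links C8 to C6. C6 bears one hydrogen and is joined by a double bond to C4, and C4 bears one hydrogen and a hydroxyl group. So the two alkene carbons carry the nitrogen at one end and the hydroxyl group at the other.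

Which atoms take part? There are four: C8, N2, C6 and C4. In the reactant C8 is bonded to N2; in the product C8 is bonded to C4. At the saddle point these reacting atoms form a ring of four atoms.

What happens to the bonds between N2, C6 and C4? N2-C6 rises to a double bond, and C4-C6 drops to a single bond. No hydrogen changes atom.

And what is new in the product? It holds two imine units, the one at C8 and a new one between C6 and N2, and these are joined through C4. That carbon now bears four different groups: its hydroxyl group, its hydrogen, C6 and C8.

Both barriers are electronic energies in the gas phase, counted from the minimum at the reactant end of the path, on geometries from B3LYP-D3(BJ)/def2-SVP. -0.3 kcal/mol: by so much this step's barrier moves from B3LYP/def2-SVP, 64.4 kcal/mol, to B3LYP-D3(BJ)/def2-SVP, 64.1 kcal/mol. In its class, 196 steps computed alike, the same change comes to -0.1 kcal/mol in the median and to between -1.3 kcal/mol and +0.7 kcal/mol in eight of ten: this step lies inside that span. A small median move, -0.1 kcal/mol: what counts on a next step of this class computed alike is the allowance, 1.2 kcal/mol around the barrier at B3LYP/def2-SVP with the median added: it held in eight of ten or more of these steps. This step's own sum, 64.3 kcal/mol, misses its barrier at B3LYP-D3(BJ)/def2-SVP by 0.2 kcal/mol: within the allowance; with nothing added the two barriers lie 0.3 kcal/mol apart; this step is one of the 196 steps counted.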